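A: Take `C[C:4]([O:3][CH2:2][C:1](c1ccncc1)=[CH2:5])=[S:9]>>C[C:4](=[O:3])[S:9][CH2:5][C:1](c1ccncc1)=[CH2:2]`. C4 carries a methyl group and is bonded to O3 and, by a double bond, to S9. O3 is bonded to the methylene carbon C2, and C2 to C1. C1 bears a pyridine ring and is doubly bonded to the terminal methylene carbon C5.

B: What has to change?

A: S9-C5 forms and O3-C2 breaks. C4-O3 rises to a double bond and S9-C4 drops to a single bond. C2-C1 rises to a double bond and C1-C5 drops to a single bond.

B: So what kind of step is it?

A: As drawn, from left to right, this step is a concerted [3,3] rearrangement of an O-allylic thiono compound to the S-allylic thiolo compound.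

B: And its shape at the saddle point?

A: The reacting atoms form a ring of six atoms there, a chair.

B: How high is the barrier, and which energy does that number mean? How far does it move with the kind of energy, and with the level?

A: One convention first: unless something else is named, an energy here is an electronic energy at ωB97M-V/def2-TZVP on geometries from B3LYP-D3(BJ)/def2-SVP in the gas phase, and a barrier is counted from the reactant at its lowest located minimum. On that footing the step has a 32.8 kcal/mol barrier at ωB97M-V/def2-TZVP//B3LYP-D3(BJ)/def2-SVP in the gas phase, in electronic energy, above the reactant at its lowest located minimum.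

B: What comes beside that bare number?

A: The step then carries a 30.7 kcal/mol barrier at ωB97M-V/def2-TZVP//B3LYP-D3(BJ)/def2-SVP in the gas phase, in electronic energy with zero-point energy, above the reactant at its lowest located minimum. At B3LYP-D3(BJ)/def2-SVP in the gas phase, electronic energy with zero-point energy in place of electronic energy lowers the barrier, counted from the reactant at its lowest located minimum, by 2.1 kcal/mol.

B: And the next term? What is it, exactly?

A: The enthalpy of activation is the enthalpy difference between the transition state and the reactant, the heat taken up at constant pressure in reaching the saddle point. For this step the calculation places a 30.7 kcal/mol barrier at ωB97M-V/def2-TZVP//B3LYP-D3(BJ)/def2-SVP in the gas phase, in enthalpy, above the reactant at its lowest located minimum. At B3LYP-D3(BJ)/def2-SVP in the gas phase, enthalpy in place of electronic energy lowers the barrier, counted from the reactant at its lowest located minimum, by 2.1 kcal/mol.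

B: And free energy?

A: The harmonic treatment brings a 30.9 kcal/mol barrier at ωB97M-V/def2-TZVP//B3LYP-D3(BJ)/def2-SVP in the gas phase, in free energy (harmonic, 1 atm), above the reactant at its lowest located minimum. At B3LYP-D3(BJ)/def2-SVP in the gas phase, free energy (harmonic, 1 atm) in place of electronic energy lowers the barrier, counted from the reactant at its lowest located minimum, by 1.9 kcal/mol.

B: With the low modes treated after Grimme?

A: That treatment brings a 30.9 kcal/mol barrier at ωB97M-V/def2-TZVP//B3LYP-D3(BJ)/def2-SVP in the gas phase, in free energy (low modes after Grimme, 1 atm), above the reactant at its lowest located minimum. At B3LYP-D3(BJ)/def2-SVP in the gas phase, free energy (low modes after Grimme, 1 atm) in place of electronic energy lowers the barrier, counted from the reactant at its lowest located minimum, by 1.9 kcal/mol.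

B: And the standard state?

A: The other standard state gives a 30.9 kcal/mol barrier at ωB97M-V/def2-TZVP//B3LYP-D3(BJ)/def2-SVP in the gas phase, in free energy (harmonic, 1 M), above the reactant at its lowest located minimum. With the low modes it gives a 30.9 kcal/mol barrier at ωB97M-V/def2-TZVP//B3LYP-D3(BJ)/def2-SVP in the gas phase, in free energy (low modes after Grimme, 1 M), above the reactant at its lowest located minimum.

B: Now keep the geometries and change the level.

A: Level after level on the same structures (the saddle point and the minima on both sides, from B3LYP-D3(BJ)/def2-SVP), the barrier in electronic energy above the reactant at its lowest located minimum in the gas phase reads 29.2 kcal/mol at B3LYP-D3(BJ)/def2-SVP, 33.7 kcal/mol at M06-2X/def2-TZVP, 31.9 kcal/mol at PBE0-D3(BJ)/def2-SVP, 32.4 kcal/mol at ωB97X-D/6-311+G(d,p) and 32.8 kcal/mol at ωB97M-V/def2-TZVP.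

B: What does each give against the level of the geometry?

A: In electronic energy in the gas phase, the change from B3LYP-D3(BJ)/def2-SVP to PBE0-D3(BJ)/def2-SVP//B3LYP-D3(BJ)/def2-SVP raises the barrier, counted from the reactant at its lowest located minimum, by 2.7 kcal/mol. In electronic energy in the gas phase, the change from B3LYP-D3(BJ)/def2-SVP to ωB97X-D/6-311+G(d,p)//B3LYP-D3(BJ)/def2-SVP raises the barrier, counted from the reactant at its lowest located minimum, by 3.2 kcal/mol. In electronic energy in the gas phase, the change from B3LYP-D3(BJ)/def2-SVP to M06-2X/def2-TZVP//B3LYP-D3(BJ)/def2-SVP raises the barrier, counted from the reactant at its lowest located minimum, by 4.5 kcal/mol.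

B: Where does the step lead?

A: The step has a -11.8 kcal/mol reaction energy at B3LYP-D3(BJ)/def2-SVP in the gas phase, in electronic energy, between the minima at the two ends of the path. The path closes with a -13.6 kcal/mol reaction energy at ωB97M-V/def2-TZVP//B3LYP-D3(BJ)/def2-SVP in the gas phase, in electronic energy, between the minima at the two ends of the path.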